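The question: what bonds change, what does the transition state look like and how high is the barrier in the step `[CH2:2]=[NH+:6][CH2-:5].C/[CH:4]=[CH:7]\OC(F)(F)F>>C[C@H:4]1[CH2:2][NH:6][CH2:5][C@H:7]1OC(F)(F)F`?

On the left, C2 and C5 are two carbon ends joined through N6, and each carries two hydrogens. N6 bears a formal positive charge and a hydrogen, and C5 bears a formal negative charge. C4 carries a methyl group, C7 carries a trifluoromethoxy group through its oxygen, and C4 and C7 are joined by a double bond. The step drawn here, read from left to right, is a 1,3-dipolar cycloaddition of an azomethine ylide to an alkene. Partner A is `[CH2:2]=[NH+:6][CH2-:5]`, which bears C2, C5 and N6, and partner B is `C/[CH:4]=[CH:7]\OC(F)(F)F`, which bears C4 and C7. Two bonds form, C2-C4 and C5-C7, and they close a five-membered ring that holds N6. C4-C7 drops to a single bond, and so does C2-N6.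

From the structures alone the forecaster reasoned that the methyl group and the oxygen substituent would each raise the barrier by donating electron density. It reasoned that the trifluoromethyl group on the oxygen would pull back some of that donation. The forecaster reasoned that C2 and C5 were equivalent, so that any asymmetry would have to come from partner B. The forecaster argued that the oxygen on C7 would stabilise partial positive character there. It reasoned that an end of partner A should therefore bond at C4 more readily. The forecaster judged that the methyl group on C4 would offer too little resistance to reverse this. The forecaster concluded that C2-C4 would be shorter and further along than C5-C7 at the transition state.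

The path taken here is the endo one, with methyl as the reference group. How long are the new bonds at its saddle point? The optimised structure has C2-C4 at 2.49 Å and C5-C7 at 2.45 Å at the transition state. The forecast of 2.20 Å for C2-C4 turned out 0.29 Å too short. On C5-C7, the forecast of 2.40 Å for C5-C7 turned out 0.05 Å too short, which counts as a hit.

How far has each bond come? By bond order is meant the Wiberg bond order in the IAO basis, by charge the IAO charge, at B3LYP-D3(BJ)/def2-SVP. The bond order of C2-C4 at the transition state, 0.25, and that of C5-C7, 0.24, are about the same. The two forming bonds have made 25% of their change in bond order on average at the transition state. The blind forecast that C2-C4 would be further along than C5-C7 at the transition state does not hold: at the transition state, C2-C4 and C5-C7 are about equally far along. The optimised structure also has a synchronicity of 0.99 at the transition state. Partner A shows a C2-N6 bond order of 1.34 at the transition state and an N6-C5 bond order of 1.36. Partner B shows a C4-C7 bond order of 1.65. The transition state is early.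

Which partner gives electrons? Partner A has given up 0.16 e of charge at the transition state, and partner B has taken up 0.16 e of charge at the transition state. The frontier orbitals point the same way: the gap from the HOMO of partner B to the LUMO of partner A at B3LYP-D3(BJ)/def2-SVP, 7.1 eV, is larger than the gap from the HOMO of partner A to the LUMO of partner B at B3LYP-D3(BJ)/def2-SVP, 4.5 eV.

What does it cost to bend each partner into shape, and how high is the barrier? Energies are given in enthalpy at ωB97M-V/def2-TZVP//B3LYP-D3(BJ)/def2-SVP in the gas phase and a barrier is counted from the separated molecules, unless something else is named. The electronic distortion energy of partner A at B3LYP-D3(BJ)/def2-SVP in the gas phase, 6.0 kcal/mol, and that of partner B, 6.8 kcal/mol, are about the same. The two bent partners meet with an electronic interaction energy of -13.2 kcal/mol between the two distorted partners at the transition state at B3LYP-D3(BJ)/def2-SVP in the gas phase. For the climb itself, the calculation gives a barrier of 2.8 kcal/mol at ωB97M-V/def2-TZVP//B3LYP-D3(BJ)/def2-SVP in the gas phase, in enthalpy, above the separated molecules. The blind forecast of 9.0 kcal/mol for the barrier in enthalpy above the separated molecules at ωB97M-V/def2-TZVP//B3LYP-D3(BJ)/def2-SVP in the gas phase turned out 6.2 kcal/mol too high. The step ends with a reaction energy of -69.9 kcal/mol at ωB97M-V/def2-TZVP//B3LYP-D3(BJ)/def2-SVP in the gas phase, in enthalpy, between the separate, relaxed molecules of the two sides.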